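The question is this: for the step `CC[C@H:8]([CH2:3]C1CC1)[O:6][C:2](SC)=[S:5]>>CC/[CH:8]=[CH:3]\C1CC1.CS[C:2](=[O:6])[SH:5]`, how high is the barrier, how long are the changing bonds at the transition state, and how far has each bond come there?

At first sight the forecaster reasoned that the sulfur S5 would act as an internal base on H3, through a ring of six atoms. The step drawn here, read from left to right, is a Chugaev elimination.

The drawn structures fix the connections. In the reactant, O6 joins C8 to C2, and C2 carries S5 by a double bond as well as a methylthio group. C8 carries an ethyl group, and the neighbouring C3 carries H3 and a cyclopropyl ring. On the right of the arrow, an alkene joins C8 and C3, with the ethyl group and the cyclopropyl ring on the same side of it. In the second product, the former H3 sits on S5, and C2 carries O6 by a double bond. The new bond H3-S5 forms, while H3-C3 and C8-O6 break. C3-C8 rises to a double bond, O6-C2 rises to a double bond, and C2-S5 drops to a single bond.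

The forecaster judged that the ethyl group on C8 would stabilise the positive character developing there and lower the barrier. It reasoned that the cyclopropyl ring on C3 might offer some conjugation to the partial double bond, a small help. The forecaster expected a cost from the cis alkene, with the ethyl chain and the cyclopropyl ring eclipsed on the same side. The forecaster concluded that these gains and this cost, weighed against one another, would give one figure for the barrier.

For the geometry, the forecaster pictured H3-C3 as clearly stretched. It pictured H3-S5 as still well longer than a finished bond. The forecaster judged that the bonds in question would look neither very reactant-like nor very product-like, and it concluded that the transition state would be central.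

Now the height of the climb. What follows is free energy (harmonic, 1 atm) at ωB97M-V/def2-TZVP on geometries from B3LYP-D3(BJ)/def2-SVP in the gas phase, with each barrier counted from the reactant at its lowest located minimum, wherever nothing else is named. The calculation places the transition state at a 36.6 kcal/mol barrier above the reactant at its lowest located minimum, in free energy (harmonic, 1 atm) at ωB97M-V/def2-TZVP//B3LYP-D3(BJ)/def2-SVP in the gas phase. The blind forecast of 32.0 kcal/mol for the barrier in free energy (harmonic, 1 atm) above the reactant at its lowest located minimum at ωB97M-V/def2-TZVP//B3LYP-D3(BJ)/def2-SVP in the gas phase proved 4.6 kcal/mol too low. The balance of the whole step is a -3.7 kcal/mol reaction energy between the separate, relaxed molecules of the two sides, in free energy (harmonic, 1 atm) at ωB97M-V/def2-TZVP//B3LYP-D3(BJ)/def2-SVP in the gas phase.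

Next comes the geometry, beginning with the hydrogen on its way from carbon to sulfur. The path starts with H3-C3 at 1.10 Å at the reactant end of the path, and the optimised saddle point has H3-C3 at 1.21 Å at the transition state. The forecast of 1.38 Å for H3-C3 proved 0.17 Å too long. On the sulfur side, the saddle point has H3-S5 at 1.87 Å, and the path ends with H3-S5 at 1.35 Å at the product end of the path. The blind forecast of 1.62 Å for H3-S5 at the transition state proved 0.25 Å too short. The carbon-oxygen bond begins with C8-O6 at 1.46 Å at the reactant end of the path and arrives at C8-O6 at 2.20 Å at the transition state. Across the forming double bond, the saddle point has an angle H3-C3-C8-O6 of -14° at the transition state.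

How far has each bond come? The bond orders are of Wiberg's kind, in the IAO basis and the charges are IAO charges, at B3LYP-D3(BJ)/def2-SVP. The saddle point carries a bond order of 0.27 for H3-S5 at the transition state, a bond order of 0.62 for H3-C3 and a bond order of 0.23 for C8-O6. Further round the ring stand a bond order of 1.29 for C3-C8, a bond order of 1.55 for O6-C2 and a bond order of 1.28 for C2-S5. The bond order of H3-C3 at the transition state, 0.62, is larger than that of C8-O6, 0.23.

The two atoms at the far end of the ring can be followed by their charges. The oxygen has -0.31 e on O6 at the reactant end of the path and then -0.45 e on O6 at the transition state. The sulfur has -0.20 e on S5 at the reactant end of the path and then -0.22 e on S5 at the transition state.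

Then the course of the path itself. The path runs in one stage. Along the path C8-O6 changes before H3-C3, and along the path H3-S5 lags behind C8-O6. In terms of progress, C8-O6 stands at 74% of its change in bond order at the transition state. For the hydrogen, H3-C3 stands at 34% of its change in bond order, and H3-S5 stands at 28% of its change in bond order. On average the three forming and breaking bonds stand at 45% of their change in bond order. The blind forecast that the transition state would be central holds: this is a central transition state.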